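Look first at what sits on the reacting atoms. In `N#Cc1ccc([N:3]=[N+:5]=[N-:1])cc1` the three nitrogens form a chain: N3 carries the benzene ring, which bears a cyano group at its far end, N5 is the middle atom with the positive formal charge, and N1 is the free end with the negative one. In `COC[CH:8]=[CH2:7]` C7 is a plain methylene end, and C8 carries the methoxymethyl group. Which bonds must be made? N3-C8 forms and N1-C7 forms, so a five-membered ring closes, as drawn in `COC[C@@H:8]1[N:3](c2ccc(C#N)cc2)[N:5]=[N:1][CH2:7]1`.

How high a climb would you guess from the structures alone? The forecaster reasoned that the cyano group pulls electron density out of the azide and makes it the more electrophilic partner. It thought that the allyl ether donates only weakly, so that the gap between the frontier orbitals would stay wide. The forecaster expected a sluggish addition to an unstrained alkene of this sort. For the energy of reaction, the forecaster reasoned that two new sigma bonds to nitrogen are paid for with two pi bonds, and it expected only a moderate drive toward a partly saturated ring.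

Now you need a convention before any energy is quoted: energies are given in electronic energy at ωB97M-V/def2-TZVP//B3LYP-D3(BJ)/def2-SVP in the gas phase, unless something else is named, and a barrier is counted from the separated molecules. For this saddle point, whose reacting atoms form a ring of five, the calculation finds a barrier of 16.2 kcal/mol in electronic energy above the separated molecules at ωB97M-V/def2-TZVP//B3LYP-D3(BJ)/def2-SVP in the gas phase. On the height of the climb, the blind forecast of 23.0 kcal/mol for the barrier in electronic energy above the separated molecules at ωB97M-V/def2-TZVP//B3LYP-D3(BJ)/def2-SVP in the gas phase came out 6.8 kcal/mol too high. Across the whole step the result is a reaction energy of -33.4 kcal/mol in electronic energy between the separate, relaxed molecules of the two sides at ωB97M-V/def2-TZVP//B3LYP-D3(BJ)/def2-SVP in the gas phase. The blind forecast of -24.0 kcal/mol for the reaction energy in electronic energy between the separate, relaxed molecules of the two sides at ωB97M-V/def2-TZVP//B3LYP-D3(BJ)/def2-SVP in the gas phase came out 9.4 kcal/mol too high.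

From where else can you count? The two partners form a complex, and from that starting point the same saddle point has a barrier of 23.0 kcal/mol in electronic energy above the complex of the two partners at ωB97M-V/def2-TZVP//B3LYP-D3(BJ)/def2-SVP in the gas phase.

What do other levels make of the same geometries? Side by side, the barrier in electronic energy above the separated molecules in the gas phase, always with the saddle point and the minima on both sides as optimised at B3LYP-D3(BJ)/def2-SVP, comes to 9.7 kcal/mol at B3LYP-D3(BJ)/def2-SVP, 18.7 kcal/mol at M06-2X/def2-TZVP, 18.3 kcal/mol at ωB97X-D/def2-TZVP and 16.2 kcal/mol at ωB97M-V/def2-TZVP. Against the geometry's own level, in electronic energy in the gas phase, the change from B3LYP-D3(BJ)/def2-SVP to M06-2X/def2-TZVP//B3LYP-D3(BJ)/def2-SVP raises the barrier, counted from the separated molecules, by 9.0 kcal/mol. Likewise, in electronic energy in the gas phase, the change from B3LYP-D3(BJ)/def2-SVP to ωB97X-D/def2-TZVP//B3LYP-D3(BJ)/def2-SVP raises the barrier, counted from the separated molecules, by 8.6 kcal/mol.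

And the medium? For the one solvent model, going from the gas phase to a conductor-like polarizable continuum model of toluene at B3LYP-D3(BJ)/def2-SVP, in electronic energy, moves the barrier, counted from the separated molecules, by 0.9 kcal/mol, which counts as about the same. For the other, going from the gas phase to a conductor-like polarizable continuum model of acetonitrile at B3LYP-D3(BJ)/def2-SVP, in electronic energy, raises the barrier, counted from the separated molecules, by 1.6 kcal/mol.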